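Drawn out, the reaction is `N[CH:9]=O.[H]/[N:2]=[CH:4]/[CH:5]=[C:3]=C>>C=[C:3]([C:9](N)=O)/[CH:5]=[CH:4]\[NH2:2]`: in formamide, C9 bears an amino group, a doubly bonded oxygen and H9, and the other molecule is an imine whose N2 bears one hydrogen and is joined through C4 and C5 to an allene carbon, C3, that ends in a methylene group. The bonds that change in this step: a carbon-carbon bond forms, a hydrogen-nitrogen bond forms, a carbon-hydrogen bond breaks, a carbon-carbon single bond becomes a double bond, a carbon-carbon double bond becomes a single bond and a carbon-nitrogen double bond becomes a single bond; the members of its class, steps that start from two molecules, drawn from a public data set and recomputed here, share this pattern. For the class it counts which bonds change and which of them share an atom, nothing else in the molecules; no member has more than 9 non-hydrogen atoms. Neither molecule carries a formal charge, C4 and C5 each bear one hydrogen, and C3 bears none. On the formamide side, C9-H9 breaks and C9-C3 forms, which ties the formamide carbon to the allene carbon. H9 ends up on the imine nitrogen as N2-H9 forms. Along the chain, N2-C4 drops to a single bond, C5-C4 rises to a double bond and C3-C5 drops to a single bond. At the saddle point, C9, C3, C5, C4, N2 and H9 make up a ring of six reacting atoms. In the product, `C=[C:3](/[CH:5]=[CH:4]\[NH2:2])[C:9](N)=O`, C3 bears a whole amide group through C9, C9 bears no hydrogen, and N2 is an amino nitrogen with two hydrogens on the new C5-C4 double bond. Measured from the separated molecules, the two barriers share one level, B3LYP-D3(BJ)/def2-SVP in the gas phase, which also gave geometries and harmonic frequencies; in this class two molecules meet at the saddle point. A barrier with zero-point energy is the electronic barrier plus the change in the energy that vibrations retain at absolute zero. This step's barrier goes from 27.4 kcal/mol in electronic energy to 26.1 kcal/mol with zero-point energy: by -1.3 kcal/mol. The class is counted over 48 steps: their median correction is -1.2 kcal/mol, and four in five of them fall between -2.0 kcal/mol and -0.3 kcal/mol; the step told here lies inside that range. With 1.2 kcal/mol taken off, the electronic barrier met the barrier with zero-point energy within 0.9 kcal/mol in at least four of five counted steps; the same serves for a further step of the class. 27.4 kcal/mol less 1.2 kcal/mol leaves 26.2 kcal/mol; computed: 26.1 kcal/mol; the gap, 0.1 kcal/mol, lies inside the margin.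

How often such an estimate holds was counted on some computed cases of the class; for further cases it may hold less often.

On the same geometries the more reliable ωB97M-V/def2-TZVP gives this step an electronic barrier of 35.9 kcal/mol.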